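Notes to self: the drawn step is `C[SiH:4](C)[C:3](c1ccc(F)cc1)=[O:1]>>C[SiH:4](C)[O:1][C:3]c1ccc(F)cc1`, and I read it from the groups at its reacting atoms. As drawn, from left to right, this step is a 1,2-shift of silicon from carbon to oxygen in an acylsilane. On the left, Si4 carries two methyl groups and one hydrogen, and its fourth bond runs to C3. C3 is a carbonyl carbon with three neighbours: Si4, O1 through a double bond, and a ring carbon of the para-fluorophenyl group. The fluorine stands para to that ring carbon. O1 has C3 as its one partner. This left-hand molecule is a neutral acylsilane with a dimethylsilyl group and an aryl group flanking the carbonyl. On the right stands a neutral siloxycarbene, an isomer of the reactant with the same atoms. Its O1 has two partners, Si4 and C3, and links the silyl group to the carbene carbon. C3 is drawn with two bonds and no hydrogen, one bond to O1 and one to the ring carbon. The new bond on the product side is Si4-O1. Si4-C3 is lost. C3-O1 drops to a single bond. A reaction energy is the difference between the reactant and the product, each at its lowest located minimum; the energies are electronic, in the gas phase; the geometries come from B3LYP-D3(BJ)/def2-SVP and stay the same at both levels. At M06-2X/def2-TZVP this step's reaction energy is 22.7 kcal/mol; at ωB97M-V/def2-TZVP it is 23.4 kcal/mol: a shift of +0.7 kcal/mol. For this class (105 counted steps), the same change of level shifts the reaction energy by +0.6 kcal/mol in the median, by +0.3 kcal/mol to +0.8 kcal/mol in eight of ten; this step is among those counted and lies inside that span. Given a further step of the class, its reaction energy at M06-2X/def2-TZVP plus 0.6 kcal/mol stands for the one at ωB97M-V/def2-TZVP, with a margin of 0.3 kcal/mol (how far the span above reaches from its median); the margin is on the shift between the two levels alone, not on how accurate either level is. On this step: 22.7 kcal/mol plus 0.6 kcal/mol gives 23.3 kcal/mol, where ωB97M-V/def2-TZVP gives 23.4 kcal/mol; the difference, 0.1 kcal/mol, is inside the margin.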